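Look at the groups in `C[C:6]#[N+:7][C-:8](c1ccco1)[CH:3]=[CH2:9]>>C[C:6]1=[N:7][C:8](c2ccco2)=[CH:3][CH2:9]1`, and you can read a good deal straight away: C6 carries a methyl group, while C8 carries a furan ring, attached through the ring carbon beside the ring oxygen. C8 also carries a vinyl group, made up of C3, with one hydrogen, and C9, a methylene end with two hydrogens. The step drawn here, read from left to right, is a 1,5-electrocyclisation of a C-vinyl nitrile ylide.

What does the reactant `[CH2:9]=[CH:3][C-:8]([N+:7]#[C:6]C)c1ccco1` look like along its reacting atoms? You can trace a chain of five atoms, in the order C6, N7, C8, C3, C9. C6 is joined to N7 by a triple bond. N7 bears a formal positive charge, C8 bears a formal negative charge, and a single bond joins these two atoms. C3 and C9 are joined by a double bond.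

Where do you look for the new bond? Go to the two ends of the chain, C6 and C9. C6-C9 forms, and that is the one bond that forms in this step. How many bonds break? None does. Three bonds change as drawn. C6-N7 drops from a triple to a double bond. C3-C9 drops to a single bond. C8-C3 rises to a double bond. You can also check the hydrogens: each one stays on its own atom. The bonds of the furan ring are absent from the list of changes, and so is the bond to the methyl group.

Now you have the product, `C[C:6]1=[N:7][C:8](c2ccco2)=[CH:3][CH2:9]1`. What is new in it? It holds a five-membered ring with one nitrogen, and it carries zero formal charges. In that ring N7 bears its two ring neighbours alone, C6 the methyl group, C8 the furan ring, C3 one hydrogen and C9 two hydrogens.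

In this class one molecule passes through the saddle point; level, geometries and harmonic frequencies: B3LYP-D3(BJ)/def2-SVP; an ideal gas, 298.15 K, 1 atm; barriers count from the reactant at its lowest located minimum. A Gibbs free energy of activation adds to the electronic barrier the changes in zero-point energy, thermal enthalpy and, times minus the temperature, entropy. The barrier goes from 11.6 kcal/mol in electronic energy to 12.0 kcal/mol in free energy: by +0.4 kcal/mol. By itself the entropy term is +1.5 kcal/mol: on one molecule's way to the saddle point, translation and nearly all rotation stay as they were. Four in five of 66 counted reactions of the class show a correction from -0.2 kcal/mol to +1.0 kcal/mol, median +0.7 kcal/mol; here it lies inside that range. Adding 0.7 kcal/mol to the electronic barrier of each of these reactions gave the one in free energy to within 0.9 kcal/mol in at least four cases in five: the margin to keep. Here: 11.6 kcal/mol plus 0.7 kcal/mol makes 12.3 kcal/mol, against 12.0 kcal/mol computed: 0.3 kcal/mol apart, inside the margin.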